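The nitrone `C/[N+:1]([O-:9])=[CH:5]/c1cccc(C#N)c1` has three things to look at. C5 carries one hydrogen and a phenyl ring with a cyano group on it. N1 carries a methyl group and the formal positive charge, and O9 carries the formal negative charge. The alkyne `FC[C:4]#[CH:3]` has two different carbons: C4 bears the fluoromethyl group and C3 bears a hydrogen.

C5 and O9 are the atoms of the nitrone that take up the alkyne, and a ring of five atoms closes: N1, O9, C3, C4 and C5. The alkyne can enter this ring in two ways. On the substituted carbon at carbon path, `C/[N+:1]([O-:9])=[CH:5]/c1cccc(C#N)c1.FC[C:4]#[CH:3]>>C[N:1]1[O:9][CH:3]=[C:4](CF)[C@@H:5]1c1cccc(C#N)c1`, C5-C4 and O9-C3 form, and the carbon with the fluoromethyl group ends up bonded to C5. On the substituted carbon at oxygen path, `C/[N+:1]([O-:9])=[CH:5]/c1cccc(C#N)c1.FC[C:4]#[CH:3]>>C[N:1]1[O:9][C:4](CF)=[CH:3][C@H:5]1c1cccc(C#N)c1`, C5-C3 and O9-C4 form, and that same carbon ends up bonded to O9. In both products C5-N1 has dropped to a single bond and C3-C4 is a double bond. The two paths differ in which carbon of the alkyne meets which atom of the nitrone.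

That leaves several questions open. How far have the new bonds come at each transition state? How high is each barrier from the common start? And where do the two transition states differ?

Take the transition states in turn, and for the progress of the bonds, by bond order is meant the Wiberg bond order in the IAO basis, at B3LYP-D3(BJ)/def2-SVP. The saddle point that pairs C5 with C4 and O9 with C3 has lengths of 2.23 Å for C5-C4 and 2.00 Å for O9-C3 at the transition state of the substituted carbon at carbon path. At this structure, the two forming bonds have made 32% of their change in bond order on average.

The rival saddle point pairs C5 with C3 and O9 with C4. The optimised structure has lengths of 2.15 Å for C5-C3 and 2.11 Å for O9-C4 at the transition state of the substituted carbon at oxygen path, and the two forming bonds have made 33% of their change in bond order on average.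

Now the energies, with both paths starting from the same two separated molecules. The setting, unless another is named: electronic energy, ωB97M-V/def2-TZVP//B3LYP-D3(BJ)/def2-SVP, the gas phase, with a barrier measured from the separated molecules. For the two barriers, the calculation finds that going from the substituted carbon at oxygen path to the substituted carbon at carbon path lowers the barrier in electronic energy above the separated molecules at ωB97M-V/def2-TZVP//B3LYP-D3(BJ)/def2-SVP in the gas phase by 1.1 kcal/mol, from 12.6 kcal/mol to 11.5 kcal/mol. With these two barriers side by side, the substituted carbon at carbon path is favoured over the substituted carbon at oxygen path, of the paths computed.

What sets the two saddle points apart? One candidate is the overall progress of the forming bonds, and here the mean share of their change in bond order that the two forming bonds have made at the transition state of the substituted carbon at oxygen path, 33%, and that at the transition state of the substituted carbon at carbon path, 32%, are about the same.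

A second question is how evenly each pair of bonds forms. On this measure, the synchronicity at the transition state of the substituted carbon at carbon path, 0.95, is larger than that at the transition state of the substituted carbon at oxygen path, 0.89. Bond by bond, O9-C3 and C5-C4 are about equally far along at the transition state of the substituted carbon at carbon path.

Where do the saddle points lie along their paths? In the computed profiles, the transition state is early in both paths.

The two products are isomers, each with the same five-membered ring, and they can be compared as well. Between them, the reaction energy in electronic energy between the separate, relaxed molecules of the two sides at ωB97M-V/def2-TZVP//B3LYP-D3(BJ)/def2-SVP in the gas phase on the substituted carbon at carbon path, -49.9 kcal/mol, is lower than that on the substituted carbon at oxygen path, -48.7 kcal/mol.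

Barriers can be read at the level of the geometries too, where the barrier in electronic energy above the separated molecules at B3LYP-D3(BJ)/def2-SVP in the gas phase on the substituted carbon at oxygen path, 8.5 kcal/mol, is higher than that on the substituted carbon at carbon path, 6.5 kcal/mol.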